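`CSc1ccc([N:6]=[N+:3]=[N-:9])cc1.N#C[C:1](C#N)=[CH2:7]`

Which bonds have to be made and broken among N6, N3, N9, C1 and C7 in `CSc1ccc([N:6]=[N+:3]=[N-:9])cc1.N#C[C:1](C#N)=[CH2:7]>>CSc1ccc([N:6]2[N:3]=[N:9][CH2:7][C:1]2(C#N)C#N)cc1`?

The step drawn here, read from left to right, is a 1,3-dipolar cycloaddition of an azide to an alkene.

Two new bonds have to be made: N6-C1 and N9-C7. No pair of atoms that is bonded on the left of the arrow stands unbonded on the right.

What are the two molecules? The azide is a benzene ring with two groups para to each other: a methylthio group and the chain of N6, N3 and N9. N6 is the nitrogen on the ring carbon, N3 is the middle nitrogen with a formal plus charge, and N9 is the end nitrogen with a formal minus charge. As drawn, N6 and N3 share a double bond, and so do N3 and N9. The alkene has one carbon-carbon double bond, C1-C7. C7 is a methylene end with two hydrogens. C1 bears two cyano groups and no hydrogen.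

Which atom is joined to which? N6, the nitrogen on the benzene ring, is joined to C1, the carbon with the cyano groups. N9, the end nitrogen, is joined to the methylene carbon C7. The two ends of the azide chain are thus tied to the two carbons of the alkene.

What becomes of the double bonds? N6-N3 drops to a single bond. C1-C7 drops to a single bond. N3-N9 is drawn as a double bond on both sides of the arrow, and the formal charges on N3 and N9 are absent on the right.

What is new in the product? It holds a ring of N6, N3, N9, C7 and C1. N6 now bears the benzene ring, N3 and C1. C1 bears N6, C7 and both cyano groups. C7 bears N9, C1 and its two hydrogens.

Counted from the separated molecules; in this class two molecules meet at the saddle point; all at B3LYP-D3(BJ)/def2-SVP, geometries and harmonic frequencies too, as ideal gases at 298.15 K and 1 atm each. Added here are the changes in zero-point energy and thermal enthalpy and the entropy term, which is minus the temperature times the change in entropy. The barrier goes from 9.0 kcal/mol in electronic energy to 22.1 kcal/mol in free energy: by +13.1 kcal/mol. Two molecules become one unit at the saddle point, so free motion turns into vibration: the entropy term alone comes to +12.7 kcal/mol. Over 470 counted reactions of the class: a median of +13.9 kcal/mol, +12.9 kcal/mol to +15.1 kcal/mol for four in five; here it lies inside that range. A margin of 1.2 kcal/mol around the electronic barrier plus 13.9 kcal/mol took in at least four in five of these reactions: keep it for a further reaction. This reaction's own sum, 22.9 kcal/mol, misses the computed 22.1 kcal/mol by 0.8 kcal/mol: inside the margin. B3LYP-D3(BJ)/def2-SVP puts this step's electronic barrier too low: on the same geometries ωB97M-V/def2-TZVP gives 16.8 kcal/mol.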